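Same two bottles, two possible rings. The diazo ester is `COC(=O)[C:2](C)=[N+:1]=[N-:4]`: C2 carries a methyl group and an ester group and is bonded to N1, and N4 is the terminal nitrogen. The alkyne is `COC(=O)C[C:7]#[C:9]C`: C7 carries a methylene group with a second ester on it, and C9 carries a methyl group. Both paths join the same two ends of the diazo unit, C2 and N4, to the two carbons of the triple bond. What differs is which end goes to which carbon.

Path 1 is drawn as `COC(=O)[C:2](C)=[N+:1]=[N-:4].COC(=O)C[C:7]#[C:9]C>>COC(=O)C[C:7]1=[C:9](C)[C@:2](C)(C(=O)OC)[N:1]=[N:4]1`. Here C2-C9 forms and N4-C7 forms. The product is `COC(=O)C[C:7]1=[C:9](C)[C@:2](C)(C(=O)OC)[N:1]=[N:4]1`, with the methyl-bearing C9 bonded to C2 and the methylene-bearing C7 bonded to N4.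

Path 2 is drawn as `COC(=O)[C:2](C)=[N+:1]=[N-:4].COC(=O)C[C:7]#[C:9]C>>COC(=O)C[C:7]1=[C:9](C)[N:4]=[N:1][C@:2]1(C)C(=O)OC`. Here C2-C7 forms and N4-C9 forms. The product is `COC(=O)C[C:7]1=[C:9](C)[N:4]=[N:1][C@:2]1(C)C(=O)OC`, with the two alkyne carbons swapped: the methylene-bearing C7 is bonded to C2, and the methyl-bearing C9 is bonded to N4.

Each product has a five-membered ring of C2, N1, N4, C7 and C9. In both, C2 becomes a ring carbon that keeps its methyl and ester groups, C2-N1 drops to a single bond, and C7-C9 drops from a triple to a double bond. The two rings are isomers, and only the placing of the two alkyne substituents tells them apart.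

That leaves plain questions for anyone choosing between these regioisomers. How close are the reacting atoms at each transition state? How high is each barrier? Which path has the lower one, and how do the two products compare?

In both transition states the reacting atoms form a ring of five atoms. Path 1 has its saddle point with C2-C9 at 2.30 Å and N4-C7 at 2.17 Å at the transition state of path 1. Path 2 comes to C2-C7 at 2.30 Å and N4-C9 at 2.19 Å at the transition state of path 2.

Now the energies. Energies are given in electronic energy at ωB97M-V/def2-TZVP//B3LYP-D3(BJ)/def2-SVP in the gas phase and a barrier is counted from the separated molecules, unless something else is named. With both paths starting from the same two molecules, the calculation has it that going from path 2 to path 1 raises the barrier in electronic energy above the separated molecules at ωB97M-V/def2-TZVP//B3LYP-D3(BJ)/def2-SVP in the gas phase by 2.7 kcal/mol, from 16.2 kcal/mol to 18.9 kcal/mol. On that gap, path 2 is favoured over path 1, of the paths computed.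

What sets the two transition states apart? Their place along each path comes next, and the transition state is early in both paths. The bonding changes need a yardstick: the bond orders are of Wiberg's kind, in the IAO basis, at B3LYP-D3(BJ)/def2-SVP. Measured that way, the two paths are about the same in the mean share of their change in bond order that the two forming bonds have made and the synchronicity, all at the transition state.

Next come the finished rings, where the reaction energy in electronic energy between the separate, relaxed molecules of the two sides at ωB97M-V/def2-TZVP//B3LYP-D3(BJ)/def2-SVP in the gas phase on path 2, -52.4 kcal/mol, is lower than that on path 1, -51.1 kcal/mol.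

One more look at the same two transition states uses the method that built the geometries: the barrier in electronic energy above the separated molecules at B3LYP-D3(BJ)/def2-SVP in the gas phase on path 1, 13.8 kcal/mol, is higher than that on path 2, 11.0 kcal/mol.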